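The forecaster thought at once of a nitrogen and the far end of its own chain. These are the structures: `C[C@@H](C(=O)N1CCC[C@H]1C(=O)O)[N:6](CCC[CH2:4][Br:2])[C@H](C(=O)O)[C@@H]1CCCN1>>C[C@@H](C(=O)N1CCC[C@H]1C(=O)O)[N+:6]1([C@H](C(=O)O)[C@@H]2CCCN2)CCC[CH2:4]1.[Br-:2]`. What can be read off them without any calculation? The reactant is neutral and carries two carboxylic acid groups, an amide and a secondary ring amine. The product has a new five-membered ring containing a positively charged nitrogen, and bromide stands apart as an ion. N6-C4 forms and C4-Br2 breaks. In kind, the step is a ring closure in which an amine displaces bromide from its own chain.

What has to be known next is the height of the barrier, and the drawings cannot give it. The forecaster reasoned that a neutral molecule parting into a cation and a bromide ion in the gas phase would pay for the growing charges. It thought that the five-membered closure should bring N6 close to C4 with little penalty. It expected the two carboxylic acid groups and the secondary ring amine to curl round toward the departing bromide, and that contact should lower the barrier. The forecaster argued that two branched carbons on N6 should make the quaternary centre costly. The forecaster concluded that the help from those groups should count for more.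

What about the lengths at the transition state? The forecaster reasoned that poorly supported charge separation should stretch C4-Br2 well beyond its normal length. It argued that N6-C4 should be fairly short, and that the ring constraint should keep it from shortening further.

Each of these claims needs a number. Both energies and geometries were produced by a neural network potential, OrbMol v2. The scale is gas-phase electronic energy, from the minimum at the start of the path.

How high does the barrier lie? This step carries a barrier of 33.1 kcal/mol. The blind guess of 22.0 kcal/mol for the barrier came out 11.1 kcal/mol too low. What does the whole step cost? Beside the barrier stands a 14.8 kcal/mol reaction energy from one end of the path to the other, the products lying together as an ion pair. The path started from a single initial conformer.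

How far has each bond changed at the transition state? GFN2-xTB supplied the bond orders, of Wiberg's kind. In that one structure the calculation yields an N6-C4 bond order of 0.38 in the transition structure and a C4-Br2 bond order of 0.48.

What do the distances say? For the breaking bond, the reactant has a C4-Br2 separation of 1.96 Å at the start of the path, and the saddle point has C4-Br2 at 2.58 Å in the transition state. The guess of 2.55 Å for C4-Br2 lay 0.03 Å too short. For the forming bond, the product has N6-C4 measuring 1.53 Å at the product end, and the saddle point has N6-C4 of length 2.00 Å at the saddle point. The guess of 2.10 Å for N6-C4 lay 0.10 Å too long. The potential was fitted to ωB97M-V with def2-TZVPD. The uphill reaction energy belongs to the gas phase. A polar solvent stabilises the ammonium and bromide ions, and there such a ring closure runs downhill.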